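Start with the drawing alone, `C1CC1[C:5]1=[CH:6][CH:9]=[CH:1][C@@H:8]1[SiH3:7]>>C1CC1[C@:5]1([SiH3:7])[CH:8]=[CH:1][CH:9]=[CH:6]1`, and ask what sits where. The left side holds a ring of five carbons. C8 carries the silyl group and one hydrogen. Its ring neighbour C5 carries the cyclopropyl group and shares a double bond with C6, and the second double bond of the ring joins C9 and C1. On the right side, C5 carries both the silyl group and the cyclopropyl group.

What must change to get from one side to the other? The drawing settles that much. The bond Si7-C8 breaks and Si7-C5 forms. C8-C1 rises to a double bond and C6-C9 rises to a double bond, while C5-C6 and C9-C1 each drop to a single bond. As drawn, from left to right, this step is a [1,5]-sigmatropic shift of a silyl group around a cyclopentadiene ring.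

The drawing stops there, and it holds no energy. Where do the energies stand on? The saddle point and the minima on both sides were optimised at B3LYP-D3(BJ)/def2-SVP, and each other level here is a single point on those geometries. A careful reader now has three questions. What does a change of level do to the barrier of this one saddle point? What barrier stands at each level? How large is the reaction energy at each level?

The level is B3LYP-D3(BJ)/def2-SVP in the gas phase and the energies are given in electronic energy, unless something else is named; a barrier is counted from the reactant at its lowest located minimum.

The shifts need settling before the barriers, one level at a time. In electronic energy in the gas phase, the change from B3LYP-D3(BJ)/def2-SVP to M06-2X/6-31G(d)//B3LYP-D3(BJ)/def2-SVP lowers the barrier, counted from the reactant at its lowest located minimum, by 2.1 kcal/mol. That leaves one level still to ask about. In electronic energy in the gas phase, the change from B3LYP-D3(BJ)/def2-SVP to PBE0-D3(BJ)/def2-TZVP//B3LYP-D3(BJ)/def2-SVP lowers the barrier, counted from the reactant at its lowest located minimum, by 3.1 kcal/mol.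

A shift alone names no barrier, and the barriers themselves are still wanted. In the calculation, the barrier in electronic energy above the reactant at its lowest located minimum in the gas phase, always with the saddle point and the minima on both sides as optimised at B3LYP-D3(BJ)/def2-SVP, comes to 15.3 kcal/mol at B3LYP-D3(BJ)/def2-SVP, 13.3 kcal/mol at M06-2X/6-31G(d) and 12.2 kcal/mol at PBE0-D3(BJ)/def2-TZVP.

The saddle point is now dealt with, and the two drawn sides remain: what separates the silyl group on C8 from the silyl group on C5 once each molecule has relaxed? At the level of the geometries, the calculation yields a reaction energy of 4.4 kcal/mol in electronic energy between the separate, relaxed molecules of the two sides at B3LYP-D3(BJ)/def2-SVP in the gas phase. The next level brings a reaction energy of 4.1 kcal/mol in electronic energy between the separate, relaxed molecules of the two sides at M06-2X/6-31G(d)//B3LYP-D3(BJ)/def2-SVP in the gas phase. The remaining level brings a reaction energy of 4.4 kcal/mol in electronic energy between the separate, relaxed molecules of the two sides at PBE0-D3(BJ)/def2-TZVP//B3LYP-D3(BJ)/def2-SVP in the gas phase.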